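In the reaction `CC(=O)[N-:2]/[N+:1](C)=[N:5]/C.c1coc([C:4]#[CH:9])c1>>CC(=O)[N:2]1[N:1](C)[N:5](C)[C:4](c2ccco2)=[CH:9]1`, an acetyl group sits on N2, methyl groups sit on N1 and N5, a furan ring sits on C4, and a single hydrogen sits on C9. The step drawn here, read from left to right, is a 1,3-dipolar cycloaddition of an azimine to an alkyne.

The molecule `C/[N:5]=[N+:1](\C)[N-:2]C(C)=O` is built on an open chain of three nitrogens in the sequence N2, N1, N5. As drawn, N2 carries the formal negative charge and is bonded to the carbonyl carbon of the acetyl group. N1, the middle atom, carries the formal positive charge and one methyl group. N5 is joined to N1 by a double bond, carries the other methyl group and has no formal charge. The two ends of the chain are therefore N2, with its acyl substituent, and N5, with its methyl substituent. The partner `[CH:9]#[C:4]c1ccco1` is a terminal alkyne, with a triple bond between C4 and C9. C4 is bonded to the furan ring through the ring carbon that neighbours the ring oxygen, and C9 has the hydrogen as its only substituent. The furan ring, the acetyl group and the methyl groups stay as drawn on both sides of the reaction.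

Two bonds form. N5-C4 links the methylated end of the chain to the alkyne carbon that bears the furan ring, and N2-C9 links the acylated end to the alkyne carbon that bears the hydrogen. N5-N1 drops to a single bond, and C4-C9 drops to a double bond. New in the product is a five-membered ring of three nitrogens and two carbons, in which the double bond lies between the furan-bearing carbon and the hydrogen-bearing carbon, and in which no atom carries a formal charge.

In this class two molecules meet at the saddle point; level, geometries and harmonic frequencies: B3LYP-D3(BJ)/def2-SVP; ideal gases, 298.15 K, 1 atm each; barriers count from the separated molecules. A Gibbs free energy of activation adds to the electronic barrier the changes in zero-point energy, thermal enthalpy and, times minus the temperature, entropy. This reaction's barrier: 6.0 kcal/mol in electronic energy, 20.3 kcal/mol in free energy; the correction is +14.3 kcal/mol. Two molecules become one unit at the saddle point, so free motion turns into vibration: the entropy term alone comes to +13.7 kcal/mol. Four in five of 338 counted reactions of the class show a correction from +12.1 kcal/mol to +14.7 kcal/mol, median +13.7 kcal/mol; here it lies inside that range. What to try on a further reaction of the class: add 13.7 kcal/mol, allow a margin of 1.6 kcal/mol; at least four cases in five stayed inside that. 6.0 kcal/mol plus 13.7 kcal/mol makes 19.7 kcal/mol; computed: 20.3 kcal/mol; the gap, 0.6 kcal/mol, lies inside the margin.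

How often such an estimate holds was counted on some computed cases of the class; for further cases it may hold less often.

On the same geometries the more reliable ωB97M-V/def2-TZVP gives this step an electronic barrier of 13.0 kcal/mol.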